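Two bonds have to be made and two broken in `[BH3-:3][NH3+:6].C/[N:7]=[CH:9]/CC1CCC1>>[BH2:3][NH2:6].C[NH:7][CH2:9]CC1CCC1`: H6-N7 and H3-C9 form, and H6-N6 and B3-H3 break. As drawn, from left to right, this step is a transfer of two hydrogens from an amine borane to an imine. On the left, `[BH3-:3][NH3+:6]` holds three hydrogens on boron B3 and three on nitrogen N6, with a formal negative charge on B3 and a formal positive charge on N6. Of these six hydrogens, H3 on B3 and H6 on N6 are the two that move. The other molecule, `C/[N:7]=[CH:9]/CC1CCC1`, has a methyl group on N7 and a double bond from N7 to C9, and C9 carries one hydrogen and a methylene link to the ring. That ring has four carbon atoms. H6 goes to N7 and H3 goes to C9, so C9-N7 drops to a single bond. On the right, `[BH2:3][NH2:6]` keeps two hydrogens on each of B3 and N6 and carries no formal charge, and `C[NH:7][CH2:9]CC1CCC1` has H6 and the methyl group on N7 and H3 beside the original hydrogen on C9.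

What stands open is where along the path the transition state lies, how high it lies, and how the bonds at H3 and H6 stand there. Following these four bonds takes energies and bond orders. Barriers are counted from the complex of the two partners; unless something else is named they are given in electronic energy, in the gas phase, at B3LYP-D3(BJ)/def2-SVP. The bond orders are of Wiberg's kind, in the IAO basis.

H6 and H3 are the atoms to look at along the path, and at 4% of the stretch of the path in which the bonds change the electronic energy at B3LYP-D3(BJ)/def2-SVP in the gas phase is 10.8 kcal/mol above the complex of the two partners, with H6-N7 at 1.65 Å (bond order 0.16), H3-C9 at 2.07 Å (0.05), H6-N6 at 1.06 Å (0.75), B3-H3 at 1.23 Å (0.92).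

Where does the transition state lie? The transition state comes at 40% of the stretch of the path in which the bonds change. How far have the changing bonds come there? Judged by how far the bond changes have come at the transition state, 36% on average (under 40% early, over 60% late), the transition state is early; the per cent of the stretch says where it lies on the way, which is another measure. How high is the barrier? The calculation finds a barrier of 19.1 kcal/mol in electronic energy above the complex of the two partners at B3LYP-D3(BJ)/def2-SVP in the gas phase, with a barrier of 22.6 kcal/mol in electronic energy above the complex of the two partners at ωB97M-V/def2-TZVP//B3LYP-D3(BJ)/def2-SVP in the gas phase beside it.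

At each moving hydrogen, how do the bond that breaks and the bond that forms stand against each other at the transition state? At the transition state, H6-N6 and H6-N7 are about equally far along, and B3-H3 and H3-C9 are about equally far along at the transition state. Along the path the bonds change in one stage.

For the contacts of H6 with N6 and N7 and of H3 with B3 and C9, at 40% of the stretch of the path in which the bonds change the electronic energy at B3LYP-D3(BJ)/def2-SVP in the gas phase is 19.1 kcal/mol above the complex of the two partners, with H6-N7 at 1.29 Å (bond order 0.44), H3-C9 at 1.64 Å (0.26), H6-N6 at 1.29 Å (0.46), B3-H3 at 1.33 Å (0.67). At 40% of that stretch the path is not yet at its end: the energy there lies 35.4 kcal/mol above the minimum at the product end of the path. For the step as drawn, the calculation finds a -16.3 kcal/mol reaction energy in electronic energy between the minima at the two ends of the path at B3LYP-D3(BJ)/def2-SVP in the gas phase.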